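A: On seeing `C[c:8]1[cH:2][n:6][c:7](N)o1` and `C[C:8]12[CH:2]=[N:6][C:7]1(N)O2`, the forecaster thought of a ring closure that would turn a flat five-membered ring into a bicycle. The drawn structures show what is needed. C7 and C8 both sit next to the ring oxygen, C7 carries the amino group and C8 the methyl group. A new bond C7-C8 forms, so the oxygen ends up in a three-membered ring with these two carbons.

B: And the remaining atoms?

A: C8, C2, N6 and C7 make up a four-membered ring in the product, fused to the small one along the new bond. In the drawing C2-N6 rises to a double bond.

B: What did the forecaster make of the cost?

A: The forecaster reasoned that the stabilization of the conjugated ring would be given up entirely. It reasoned that the product, with two small fused rings, should lie very high above the reactant. The forecaster held that the amino group would help the reactant and would stop helping in the product, so it expected a slightly greater cost from that group. The methyl group was thought to be a spectator. From all this a very high barrier was expected.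

B: And the look of the saddle point?

A: The forecaster argued that a step so costly in energy should have a transition state close to the product. It expected C7 and C8 to be pulled toward each other already, with the new bond still long.

B: Then the geometry. How close are the two carbons?

A: The calculation gives C7-C8 measuring 1.73 Å at the transition state, against C7-C8 measuring 1.47 Å at the product end of the path.

B: How far has the bonding gone?

A: A convention is needed here: by bond order is meant the Wiberg bond order in the IAO basis, by charge the IAO charge, at B3LYP-D3(BJ)/def2-SVP. The calculation finds C7-C8 with a bond order of 0.47 at the transition state, and C7-C8 stands at 48% of its change in bond order. Around the ring it gives C2-N6 with a bond order of 1.63 and C7-N6 with a bond order of 0.97. As for the course of events, along the path the bonds change in one stage.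

B: Now the energies. Under which convention?

A: For all of them, energies are given in electronic energy at ωB97M-V/def2-TZVP//B3LYP-D3(BJ)/def2-SVP in the gas phase, unless something else is named, and a barrier is counted from the minimum at the reactant end of the path. The calculation puts the product at a reaction energy of 72.3 kcal/mol in electronic energy between the minima at the two ends of the path at ωB97M-V/def2-TZVP//B3LYP-D3(BJ)/def2-SVP in the gas phase.

B: How high is the saddle point, and does the method matter?

A: By the calculation, the same saddle point gives a barrier in electronic energy above the minimum at the reactant end of the path in the gas phase of 89.9 kcal/mol at B3LYP-D3(BJ)/def2-SVP, 88.1 kcal/mol at M06-2X/def2-TZVP and 86.6 kcal/mol at ωB97M-V/def2-TZVP.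

B: Go through the guesses, then. The distance?

A: On the new bond, the blind forecast of 1.95 Å for C7-C8 at the transition state came out 0.22 Å too long.

B: The place of the saddle point on the path?

A: On that point, the blind forecast that the transition state would be late does not hold: the saddle point is central.

B: And the height?

A: On the energy, the blind forecast of 74.0 kcal/mol for the barrier in electronic energy above the minimum at the reactant end of the path at ωB97M-V/def2-TZVP//B3LYP-D3(BJ)/def2-SVP in the gas phase came out 12.6 kcal/mol too low.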